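In `CO[C:5](=[CH2:6])[CH-:8][N+:4]#[C:1]C#N>>CO[C:5]1=[CH:8][N:4]=[C:1](C#N)[CH2:6]1`, how much of the new C1-C6 bond exists at the transition state?

As drawn, from left to right, this step is a 1,5-electrocyclisation of a C-vinyl nitrile ylide.

What has to change in the drawing? The open chain runs from the methylene end C6 through C5 and C8 to N4, and on to C1. C8 carries the formal negative charge and N4 the formal positive charge. The bond that forms is C1-C6, and no bond breaks. The drawn product holds a ring of five atoms. Along the way, C5-C6 drops to a single bond, C8-C5 rises to a double bond, and C1-N4 drops from a triple to a double bond.

What do the two ends of the new bond carry with them? The methoxy group sits on C5, next to the methylene end, and the cyano group sits on C1. Does either end change its charge on the way to the transition state? By bond order is meant the Wiberg bond order in the IAO basis, by charge the IAO charge, at B3LYP-D3(BJ)/def2-SVP. The calculation starts with C1 with a charge of -0.04 e at the reactant end of the path, and next comes C1 with a charge of 0.01 e at the transition state. The partner atom has C6 with a charge of -0.39 e at the reactant end of the path, and then C6 with a charge of -0.38 e at the transition state.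

How close have the two ends come at the saddle point? The optimised structure has C1-C6 at 2.44 Å, set against C1-C6 at 1.51 Å at the product end of the path. The new bond there has a C1-C6 bond order of 0.28 at the transition state, and C1-C6 stands at 24% of its change in bond order.

What has happened meanwhile along the rest of the chain? The two bonds at C5 show a C5-C6 bond order of 1.50 and a C8-C5 bond order of 1.21. C8-N4, drawn single on both sides, shows a C8-N4 bond order of 1.48.

Where on the way from reactant to product does this structure lie? The transition state is early. Does any intermediate interrupt the way? The path has a single stage.

How high is the climb? Here, what follows is electronic energy at PBE0-D3(BJ)/def2-TZVP on geometries from B3LYP-D3(BJ)/def2-SVP in the gas phase, with each barrier counted from the reactant at its lowest located minimum, wherever nothing else is named. On that footing the calculation arrives at a 12.8 kcal/mol barrier above the reactant at its lowest located minimum, in electronic energy at PBE0-D3(BJ)/def2-TZVP//B3LYP-D3(BJ)/def2-SVP in the gas phase.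

Does a polar continuum alter this picture of the climb? At B3LYP-D3(BJ)/def2-SVP, in electronic energy, a conductor-like polarizable continuum model of acetonitrile in place of the gas phase moves the barrier, counted from the reactant at its lowest located minimum, by 0.1 kcal/mol: the two values count as about the same.

And where does the step end? The five-membered ring lies at a reaction energy of -46.3 kcal/mol between the reactant and the product, each at its lowest located minimum, in electronic energy at PBE0-D3(BJ)/def2-TZVP//B3LYP-D3(BJ)/def2-SVP in the gas phase.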